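`CC[N:3]=[N+:9]=[N-:6].COB(OC)/[CH:5]=[CH:4]/C`

On the azide side of the drawn step, an ethyl group sits on N3, N9 carries the formal positive charge, and N6 is the terminal nitrogen with the formal negative charge. On the alkene, C5 bears a boron atom with two methoxy groups, while C4 bears a methyl group; each of these two carbons also keeps one hydrogen. The reaction as drawn is `CC[N:3]=[N+:9]=[N-:6].COB(OC)/[CH:5]=[CH:4]/C>>CC[N:3]1[N:9]=[N:6][C@H:4](C)[C@H:5]1B(OC)OC`. Two bonds form, N3-C5 and N6-C4. C5-C4 drops to a single bond, and N3-N9 drops to a single bond. The product holds a five-membered ring made of N3, N9, N6, C4 and C5, with the boron group on the carbon bonded to the ethyl-bearing nitrogen.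

The step drawn here, read from left to right, is a 1,3-dipolar cycloaddition of an azide to an alkene.

At the saddle point the reacting atoms form a ring of five atoms. That saddle point and the minima on both sides were optimised at B3LYP-D3(BJ)/def2-SVP, and every other level in this discussion is a single point on those structures. The case concerns this one saddle point and nothing beyond it. How high is the barrier at each level, and how far does the number differ from one level to another? What happens to the reaction energy across the same levels?

Unless the sentence names something else, read every energy as electronic energy at B3LYP-D3(BJ)/def2-SVP in the gas phase and every barrier as measured from the separated molecules. The shifts come before the barriers themselves, each counted from the geometry's own level. For the first single point, going from B3LYP-D3(BJ)/def2-SVP to B3LYP/6-31G(d)//B3LYP-D3(BJ)/def2-SVP, in electronic energy in the gas phase, raises the barrier, counted from the separated molecules, by 9.4 kcal/mol. In the second, going from B3LYP-D3(BJ)/def2-SVP to B3LYP-D3(BJ)/def2-TZVP//B3LYP-D3(BJ)/def2-SVP, in electronic energy in the gas phase, raises the barrier, counted from the separated molecules, by 5.3 kcal/mol. For the third, going from B3LYP-D3(BJ)/def2-SVP to M06-2X/6-311+G(d,p)//B3LYP-D3(BJ)/def2-SVP, in electronic energy in the gas phase, raises the barrier, counted from the separated molecules, by 6.7 kcal/mol. The fourth single point closes the series: going from B3LYP-D3(BJ)/def2-SVP to ωB97X-D/def2-TZVP//B3LYP-D3(BJ)/def2-SVP, in electronic energy in the gas phase, raises the barrier, counted from the separated molecules, by 9.1 kcal/mol.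

What, then, are the barriers themselves, level by level? In the calculation, one set of structures, the saddle point and the minima on both sides as optimised at B3LYP-D3(BJ)/def2-SVP, gives a barrier in electronic energy above the separated molecules in the gas phase of 11.8 kcal/mol at B3LYP-D3(BJ)/def2-SVP, 21.2 kcal/mol at B3LYP/6-31G(d), 17.1 kcal/mol at B3LYP-D3(BJ)/def2-TZVP, 18.5 kcal/mol at M06-2X/6-311+G(d,p) and 20.9 kcal/mol at ωB97X-D/def2-TZVP.

The other end of the path can be taken in the same order, starting from the geometry's own level. For the step from the two reactants to the ring, the calculation has a reaction energy that comes to -27.4 kcal/mol between the separate, relaxed molecules of the two sides, in electronic energy at B3LYP-D3(BJ)/def2-SVP in the gas phase. The first single point gives a reaction energy that comes to -19.6 kcal/mol between the separate, relaxed molecules of the two sides, in electronic energy at B3LYP/6-31G(d)//B3LYP-D3(BJ)/def2-SVP in the gas phase. Next in the series stands a reaction energy that comes to -20.3 kcal/mol between the separate, relaxed molecules of the two sides, in electronic energy at B3LYP-D3(BJ)/def2-TZVP//B3LYP-D3(BJ)/def2-SVP in the gas phase. The third single point comes with a reaction energy that comes to -30.7 kcal/mol between the separate, relaxed molecules of the two sides, in electronic energy at M06-2X/6-311+G(d,p)//B3LYP-D3(BJ)/def2-SVP in the gas phase. The series ends with a reaction energy that comes to -27.9 kcal/mol between the separate, relaxed molecules of the two sides, in electronic energy at ωB97X-D/def2-TZVP//B3LYP-D3(BJ)/def2-SVP in the gas phase.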